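In `COC[C@]1(C)C[C@:4]2(C)[N:7]=[N:8][C@H:5]1[N:6]=[N:9]2>>COC[C@]1(C)C[C:4](C)=[N:7][N:8]=[CH:5]1.[N:6]#[N:9]` the bonds to be broken are C4-N9 and N6-C5, and no bond between previously unconnected atoms has to be made. Everything else is a change of order among bonds already present: C4-N7 rises to a double bond, C5-N8 rises to a double bond, N8-N7 drops to a single bond, and N9-N6 rises to a triple bond. The reactant `COC[C@]1(C)C[C@:4]2(C)[N:7]=[N:8][C@H:5]1[N:6]=[N:9]2` is a bicycle with C4 and C5 as bridgeheads. Three bridges of two atoms each join them: N7 and N8, linked by a double bond; N6 and N9, likewise linked by a double bond; and a two-carbon bridge. Any two of these bridges close a six-membered ring, so the skeleton holds three such rings. All six bonds on the list above belong to one of them, the ring of C4, N9, N6, C5, N8 and N7. The two-carbon bridge consists of a methylene group bonded to C4 and a quaternary carbon bonded to C5, and that quaternary carbon carries a methyl group and a methoxymethyl group. The two carbon ends of the breaking bonds differ as drawn: C4 bears a methyl group, whereas C5 bears a hydrogen. The bridge of N6 and N9 leaves as dinitrogen, `N#N`. What stays behind is the monocycle `COC[C@@]1(C)[CH:5]=[N:8][N:7]=[C:4](C)C1`, a six-membered ring of C4, N7, N8, C5, the quaternary carbon and the methylene group. Its two carbon-nitrogen double bonds are joined through the single bond N8-N7. C4 and C5 are stereocentres in the reactant and are none in this product, while the quaternary carbon remains one. How high is the barrier to this loss of dinitrogen?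

Energies are electronic, at B3LYP-D3(BJ)/def2-SVP; the barrier is counted from the minimum at the reactant end of the path; each number in a solvent rests on single points at the gas-phase geometries and is set against the gas phase; 0.5 kcal/mol or less counts as about the same. The calculation finds a barrier of 9.5 kcal/mol in the gas phase for this step. In the conductor-like model acetonitrile leaves the barrier unchanged to the tenth of a kcal/mol and toluene leaves it unchanged to the tenth of a kcal/mol: both count as about the same as in the gas phase. In SMD acetonitrile raises the barrier by 0.3 kcal/mol and toluene raises it by 0.2 kcal/mol: both count as about the same as in the gas phase. For each solvent the two continuum models, the conductor-like one and SMD, give barriers within 0.5 kcal/mol of each other. The charges are IAO charges. The labelled atoms are the bridgehead carbons C4 and C5 and the four bridge nitrogens N6, N7, N8 and N9; at them C4-N9 and N6-C5 break, C4-N7 and C5-N8 rise to double bonds, N8-N7 drops to a single bond and N9-N6 rises to a triple bond. The labelled atoms bear about as much charge, whatever its sign, at the transition state as at the reactant end of the path. In every 100 steps computed alike whose labelled atoms bear about as much charge, signs aside, at the transition state, acetonitrile in the conductor-like model lowers the barrier in 54, raises it in 13 and leaves it about the same in 33: this step belongs to the 33 with about the same barrier; in SMD acetonitrile leaves this step's barrier about the same.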